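At the reactant end of the path, where no bond has started to change, two molecules are present: `C[Si](C)(C)[C:9](C)=[N+:3]=[N-:6]` and `Cl[C:7]#[CH:8]`. The whole change to be followed is `C[Si](C)(C)[C:9](C)=[N+:3]=[N-:6].Cl[C:7]#[CH:8]>>C[Si](C)(C)[C@:9]1(C)[N:3]=[N:6][CH:8]=[C:7]1Cl`. The step drawn here, read from left to right, is a 1,3-dipolar cycloaddition of a diazo compound to an alkyne.

What does the diazo compound bring to the step? Its reacting chain runs through three atoms: C9, N3 and N6. As drawn, C9 is doubly bonded to N3, and N3 is doubly bonded to N6. N3 carries the formal positive charge and the terminal atom N6 the formal negative charge. C9 bears two groups, a methyl group and a trimethylsilyl group, with the silicon atom attached directly to C9. It bears no hydrogen.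

What does the alkyne bring? Its two carbon atoms, C7 and C8, are joined by a triple bond. C7 bears a chlorine atom and C8 a hydrogen atom, and neither carbon bears anything else.

Which new bonds are made? Two bonds form, C9-C7 and N6-C8. C9-C7 joins the carbon that bears the methyl and trimethylsilyl groups to the carbon that bears the chlorine atom. N6-C8 joins the terminal nitrogen to the carbon that bears the hydrogen atom.

What becomes of the bonds already present? C9-N3 drops to a single bond, and C7-C8 drops to a double bond. N3-N6 is drawn double on both sides of the arrow. None of the bonds between these atoms is lost, and the drawn product carries no formal charges.

What does the product look like? It is `C[Si](C)(C)[C@:9]1(C)[N:3]=[N:6][CH:8]=[C:7]1Cl`. Its ring runs from C9 to N3, on to N6, on to C8, on to C7 and back to C9. C7 still bears its chlorine atom and C8 its hydrogen atom. C9 now has four different neighbours, the methyl group, the trimethylsilyl group, N3 and C7, and it is drawn as a stereocentre. The carbon with the silicon group and the carbon with the chlorine atom are neighbours in the ring.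

What lies between the two ends? The path passes a saddle point, where the reacting atoms form a ring of five atoms: C9, N3, N6, C8 and C7. How far have the two forming bonds come at that point, and where does this step stand among its like?

Energies are electronic, at B3LYP-D3(BJ)/def2-SVP in the gas phase, counted from the complex of the two partners; how far a bond has come means the share made of its change in Wiberg bond order between the path's two ends. This step's barrier is 15.1 kcal/mol and its reaction energy -58.1 kcal/mol. The saddle point in numbers: C9-C7 2.28 Å (bond order 0.29) and N6-C8 2.34 Å (bond order 0.25).

There the two forming bonds have come 23% of their way on the mean; in its class, 233 steps computed alike, the median is 27% and eight of ten lie between 23% and 30%: this step lies at the lower edge of that span, within a point of its end. These steps split at their median reaction energy, -44.0 kcal/mol: the more downhill half has its saddle points at a median of 25%, the other half at 28%: in this class the bonds have come less far at the saddle points of the more downhill steps; this step is of the more downhill half. Its class beside two others computed alike, in the order of their median reaction energies; each gives that median and the median of how far the bonds have come at the saddle points: this step's own class, 233 steps: -44.0 kcal/mol, 27%; 43 steps of the kind a retro-Diels-Alder loss of an alkene from a bicyclooctadiene to an arene: -10.3 kcal/mol, 50%; 42 steps of the kind a Chugaev elimination: +2.6 kcal/mol, 45%. On a next step of this step's class allow for 4 points to either side of the class's median: eight of ten or more of its steps lie within that; less far the more downhill that next step is.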